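I read the drawing: `C([N:9]1CC(C(=O)OC)=C[C@H](C1)O)c1cccnc1.[CH3:2][Cl:1]>>COC(=O)C1=C[C@@H](O)C[N@@+:9](Cc2cccnc2)([CH3:2])C1.[Cl-:1]`. The substrate holds a six-membered ring. N9 is a ring atom with three carbons on it, and it bears no hydrogen. Two of those carbons are ring methylenes. One adjoins the carbon with the hydroxyl group. The other adjoins the alkene carbon that bears the methyl ester. The third is a methylene outside the ring, and it carries a pyridine ring. C2 is the methyl carbon of the chloromethane, with three hydrogens and Cl1 on it.

I list the changes. N9-C2 forms. C2-Cl1 breaks. In the product N9 has four carbons and a positive formal charge, and Cl1 is a chloride ion with a negative one.

The step is a displacement of halide from an alkyl halide by a tertiary amine.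

Now my questions. How long are the two bonds at the transition state? Which partner gives up charge there? What is the barrier?

I set three pictures side by side. For the reactant I take C2-Cl1 measuring 1.78 Å at the reactant end of the path. Beside it I place N9-C2 at 1.93 Å and C2-Cl1 at 2.33 Å at the saddle. On the product side I note an N9-C2 length of 1.50 Å in the path's last minimum.

Lengths alone are not enough for me. I want bond orders too, and the charges and the Wiberg bond orders were computed with GFN2-xTB. I read a bond order of 0.42 for N9-C2 in the transition structure and a bond order of 0.50 for C2-Cl1.

Next, the charge. I find that the substrate has given up charge at the transition state, and the chloromethane has taken up charge at the saddle point.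

One question remains, the height.

A neural network potential named OrbMol v2 provided the energies and geometries.

For this last number, the measure is gas-phase free energy (low modes treated after Grimme, 1 atm and 298 K), from the separated molecules, except where stated.

The calculation gives this step a barrier of 45.0 kcal/mol. The path was followed from one starting conformer. The potential mimics ωB97M-V in def2-TZVPD.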